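Methyl groups and a cyclobutyl group sit at the reacting atoms of `C[C:1]([CH3:10])=[CH:4][C-:7](C)[N+:8]#[C:5]C1CCC1>>C[C:1](=[CH2:10])/[CH:4]=[C:7](C)\[N:8]=[CH:5]\C1CCC1`. As drawn, from left to right, this step is a [1,6] shift of hydrogen from a methyl group, cis to the dipole on the far carbon of the vinyl group, to the nitrile carbon of a C-vinyl nitrile ylide, giving a 2-azatriene. In the reactant, C1 bears two methyl groups, and one of them, C10, carries H10. A double bond joins C1 to C4, which bears one hydrogen. C7 stands next to C4 and bears a methyl group and the formal negative charge. N8 carries the formal positive charge and a triple bond to C5, which bears the cyclobutyl group and no hydrogen. In the step, H10-C10 breaks and H10-C5 forms. C10-C1 rises to a double bond, C4-C7 rises to a double bond, and C1-C4 drops to a single bond. The product carries no formal charge: C10 is a methylene end on C1, C5 bears the former H10 beside its cyclobutyl group, and a double bond joins N8 to C5. In this class one molecule passes through the saddle point; its barriers here are measured from the reactant at its lowest located minimum, at B3LYP-D3(BJ)/def2-SVP, gas phase, on that level's own geometries and harmonic frequencies. Zero-point energy is what a molecule's vibrations keep at absolute zero; a barrier takes in its change from starting point to saddle point. A correction of -2.6 kcal/mol leads from this step's barrier of 11.4 kcal/mol in electronic energy to 8.8 kcal/mol with zero-point energy. The corrections of 166 counted steps of the class have a median of -2.2 kcal/mol; four fifths lie from -2.5 kcal/mol to -2.0 kcal/mol; the step told here lies under that range. An estimate for a further step of the class: its electronic barrier with 2.2 kcal/mol taken off, give or take 0.3 kcal/mol; at least four counted steps in five bear that out. The rule's answer for this step is 9.2 kcal/mol, the calculated barrier 8.8 kcal/mol; they part by 0.4 kcal/mol: outside the margin.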